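Notes to self on a four-centre bond swap. What the forecaster could see: the two reactants `C[C:9](O)=[O:1]` and `C=[N:4][CH:5]=C`, the product `C=[N:4][C@:9](C)(O)[O:1][CH:5]=C`, the list of bonds that change, and the method. What it could not see: any energy, any length, any bond order.

Reading the drawings myself. C9 is the carbonyl carbon of the acid and O1 its carbonyl oxygen. N4 is the imine nitrogen, and C5 is the vinyl carbon attached to it. C9-N4 forms. O1-C5 forms. C5-N4 breaks. C9-O1 is drawn double in the reactant and single in the product, so it drops to a single bond. The methyl and hydroxyl groups stay on C9 in both drawings. The four reacting atoms form a ring of four at the transition state.

Now the forecast. The forecaster reasoned that a four-membered arrangement would give poor orbital overlap. It reasoned that the oxygen lone pair would have to reach a vinyl carbon with nothing to activate it. The forecaster thought the nitrogen-vinyl bond would be short and strong, reinforced by conjugation. In the forecaster's view the hydroxyl group should make the carbonyl carbon less electrophilic, and the methyl group was expected to give no help. The forecaster concluded that the barrier should therefore be very high. It also expected the product to lie somewhat above the reactants. The forecaster guessed a central transition state. It expected the forming oxygen-carbon bond to be still long there, and the breaking bond should be appreciably stretched.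

Next, the geometry at the saddle point, where the calculation gives lengths of 1.51 Å for C9-N4 and 1.72 Å for O1-C5 and 1.70 Å for C5-N4 at the transition state. A word on definitions: the charges are IAO charges and the bond orders are of Wiberg's kind, in the IAO basis, at B3LYP-D3(BJ)/def2-SVP on the data set's geometries. By that measure the calculation gives C9-N4 with a bond order of 0.84 at the transition state, O1-C5 with a bond order of 0.56 and C5-N4 with a bond order of 0.62. The former carbonyl bond appears as C9-O1 with a bond order of 1.04. On how far each has come: C9-N4 has made 84% of its change in bond order, and O1-C5 has made 54% of its change in bond order. For the breaking bond, C5-N4 has made 46% of its change in bond order. Within this one picture, C9-N4 is further along than O1-C5 at the transition state, and C9-N4 is further along than C5-N4 at the transition state. As an overall figure, on average the three forming and breaking bonds stand at 61% of their change in bond order at the transition state.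

Now the energies, convention up front: unless something else is named, an energy here is an electronic energy at B3LYP-D3/TZVP in the gas phase, and a barrier is counted from the separate reactants, each as the data set optimised it on its own. The energies are the RGD1 data set's own, at B3LYP-D3/TZVP; the set assigned the saddle point to this reaction with a trained classifier and reports no path followed from it at a DFT level; bond orders and charges are ours, at B3LYP-D3(BJ)/def2-SVP on the data set's geometries. For the forward direction the calculation gives a barrier of 58.2 kcal/mol in electronic energy at B3LYP-D3/TZVP in the gas phase (above the separate reactants, each as the data set optimised it on its own). Between the two sides it gives a reaction energy of 7.3 kcal/mol in electronic energy at B3LYP-D3/TZVP in the gas phase (between the molecules of the two sides, each as the data set optimised it on its own). For the back reaction it gives a reverse barrier of 50.9 kcal/mol in electronic energy at B3LYP-D3/TZVP in the gas phase (above the product as the data set optimised it on its own).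

The verdicts, item by item. On the height: the blind forecast of 52.0 kcal/mol for the barrier in electronic energy at B3LYP-D3/TZVP in the gas phase (above the separate reactants, each as the data set optimised it on its own) came out 6.2 kcal/mol too low. On where the saddle point lies: the blind forecast that the transition state would be central does not hold: the saddle point is late. On the forming oxygen-carbon bond: the blind forecast of 1.95 Å for O1-C5 at the transition state came out 0.23 Å too long. On the breaking bond: the forecast of 1.95 Å for C5-N4 came out 0.25 Å too long.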